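The forecaster had before it only the drawn structures, the bonds that change, the level of theory and the medium; no energy, length or bond order from the calculation was available to it. The reactant is `C=CCSC(=C)CO`, with labels `OC[C:1]([S:7][CH2:8][CH:2]=[CH2:4])=[CH2:3]`, and the product is `[CH2:8]=[CH:2][CH2:4][CH2:3][C:1](=[S:7])CO`. In the reactant S7 links the allyl carbon C8 to the vinyl carbon C1, and C1 also bears the hydroxymethyl group. On the way to the product C3-C4 forms and S7-C8 breaks. C1-S7 rises to a double bond and C8-C2 rises to a double bond, whereas C3-C1 drops to a single bond and C2-C4 drops to a single bond. The six reacting atoms close a ring at the transition state, and its shape is a chair.

From these structures the forecaster reasoned that the allyl group would migrate from sulfur to carbon through this ring without any intermediate. It reasoned that the hydroxymethyl group should leave the barrier close to that of the unsubstituted system. The forecaster argued that sulfur would make the bond to the allyl carbon long and weak, and that the barrier should therefore come out beneath that of the oxygen analogue. For the geometry, the forecaster pictured the new carbon-carbon contact as standing beyond the length of a normal single bond. The sulfur-carbon bond was expected to be stretched from an already long starting value. The forecaster judged that bond making and bond breaking would be comparably advanced and that the energy released would be limited, so it expected a central transition state.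

The geometry comes first among the results. The optimised saddle point has a C3-C4 distance of 2.18 Å at the transition state, against a C3-C4 distance of 1.55 Å at the product end of the path. On this contact, the blind forecast of 2.30 Å for C3-C4 at the transition state was 0.12 Å too long, which counts as a hit. The bond to sulfur starts with an S7-C8 distance of 1.87 Å at the reactant end of the path, and the saddle point shows an S7-C8 distance of 2.36 Å at the transition state. The forecast of 2.35 Å for S7-C8 was 0.01 Å too short, which counts as a hit.

How high the saddle point lies is the next question, and a convention is needed for it: unless something else is named, an energy here is an electronic energy at B3LYP-D3(BJ)/def2-TZVP on geometries from B3LYP-D3(BJ)/def2-SVP in the gas phase, and a barrier is counted from the minimum at the reactant end of the path. The calculation finds a 17.6 kcal/mol barrier in electronic energy above the minimum at the reactant end of the path at B3LYP-D3(BJ)/def2-TZVP//B3LYP-D3(BJ)/def2-SVP in the gas phase. As to that height, the blind forecast of 25.0 kcal/mol for the barrier in electronic energy above the minimum at the reactant end of the path at B3LYP-D3(BJ)/def2-TZVP//B3LYP-D3(BJ)/def2-SVP in the gas phase was 7.4 kcal/mol too high. The step as a whole has a reaction energy of -6.8 kcal/mol in electronic energy between the minima at the two ends of the path at B3LYP-D3(BJ)/def2-TZVP//B3LYP-D3(BJ)/def2-SVP in the gas phase.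

What remains is how the change is spread over the bonds of the ring, and here a definition is due: by bond order is meant the Wiberg bond order in the IAO basis, by charge the IAO charge, at B3LYP-D3(BJ)/def2-SVP. In the computed structure C3-C4 has made 40% of its change in bond order at the transition state, and S7-C8 has made 52% of its change in bond order. Of the four bonds that only change their order, the analysis assigns a C1-S7 bond order of 1.35, a C8-C2 bond order of 1.44 and a C3-C1 bond order of 1.50. The fourth has a C2-C4 bond order of 1.47. The same analysis returns a synchronicity of 0.87 at the transition state, and along the path the bonds change in one stage. For the pair of bonds made and broken, the two forming and breaking bonds have made 46% of their change in bond order on average at the transition state. Regarding the place of the saddle point between the two minima, the blind forecast that the transition state would be central holds: the transition state is central.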